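`C[C:5](O)=[O:3].C=[N:6][CH:8](C)C`

C5 in `C[C:5](O)=[O:3]` carries a methyl group and a hydroxyl group, and it is double-bonded to O3. N6 in `C=[N:6][CH:8](C)C` is double-bonded to a methylene end and single-bonded to C8, and C8 bears two methyl groups and one hydrogen. Two atoms of each molecule take part: C5 and O3 in the one, N6 and C8 in the other. The whole step is drawn as `C[C:5](O)=[O:3].C=[N:6][CH:8](C)C>>C=[N:6][C:5](C)(O)[O:3][CH:8](C)C`.

Which bonds must change? N6-C5 forms, and C8-O3 forms as well. C8-N6 breaks, and C5-O3 drops to a single bond. In the drawn result C5 has four single bonds: to the methyl group, to the hydroxyl group, to O3 and to N6. N6 keeps its double bond to the methylene end. At the transition state the reacting atoms form a ring of four atoms: C5, O3, C8 and N6.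

How hard should this be? The forecaster reasoned that nothing in the structures would make it easy. It argued that the nitrogen of an imine should be only a modest nucleophile and that the carbonyl carbon of an acid should be a poor electrophile. The forecaster judged the move of C8 to be the worse event. It reasoned that the small ring would keep O3 and N6 on the same side of C8 and would force a front-side displacement at a substituted carbon. The forecaster expected a strongly uphill step, and it concluded that the transition state should be late and should resemble the product.

In what order should the events come? The forecaster reasoned that the addition of N6 to C5 would be the softer motion. N6 should therefore bond to C5 first, and C8 should swing from N6 to O3 only after that. The forecaster pictured this as a path in two stages within a single saddle.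

What does the calculation find along the path? Two conventions come first. Barriers are counted from the complex of the two partners; unless something else is named they are given in electronic energy, in the gas phase, at B3LYP-D3(BJ)/def2-SVP. The bond orders are of Wiberg's kind, in the IAO basis.

Three bonds carry the story: N6-C5, C8-O3 and C8-N6. What is there to see at these three on the climb? At 25% of the stretch of the path in which the bonds change the electronic energy at B3LYP-D3(BJ)/def2-SVP in the gas phase is 34.5 kcal/mol above the complex of the two partners, with N6-C5 at 1.82 Å (bond order 0.42), C8-O3 at 2.56 Å (0.01), C8-N6 at 1.55 Å (0.93).

The next question is the summit. Where does the transition state lie? The transition state lies at 67% of the stretch of the path in which the bonds change. How high does it stand? The saddle point comes out at a barrier of 75.9 kcal/mol in electronic energy above the complex of the two partners at B3LYP-D3(BJ)/def2-SVP in the gas phase. Beside it stands a barrier of 78.7 kcal/mol in electronic energy above the complex of the two partners at ωB97M-V/def2-TZVP//B3LYP-D3(BJ)/def2-SVP in the gas phase. For the height, the blind forecast of 52.0 kcal/mol for the barrier in electronic energy above the complex of the two partners at B3LYP-D3(BJ)/def2-SVP in the gas phase was 23.9 kcal/mol too low. The position of the saddle point is the other matter: the blind forecast that the transition state would be late holds: judged by how far the bond changes have come, the transition state is late.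

Do the bonds change together or one after the other? N6-C5 reaches half of its change at 30% of the stretch of the path in which the bonds change, and C8-N6 reaches half of its change at 61% of that stretch. On the sequence, the blind forecast that N6-C5 would change before C8-N6 along the path holds: along the path C8-N6 lags behind N6-C5. What of the oxygen? C8-O3 reaches half of its change at 75% of the stretch of the path in which the bonds change. Along the path C8-O3 lags behind N6-C5. The blind forecast that the path would run in two stages does not hold: the path has a single stage.

What is left to look at beyond the summit? C8 once more, with N6 and O3 as its two neighbours. At 98% of the stretch of the path in which the bonds change the electronic energy at B3LYP-D3(BJ)/def2-SVP in the gas phase is 42.7 kcal/mol above the complex of the two partners, with N6-C5 at 1.45 Å (bond order 0.95), C8-O3 at 1.72 Å (0.78), C8-N6 at 2.42 Å (0.04). The point at 98% of that stretch is not the path's end: its energy stands 29.1 kcal/mol above the minimum at the product end of the path. The calculation gives a reaction energy in electronic energy between the minima at the two ends of the path at B3LYP-D3(BJ)/def2-SVP in the gas phase that comes to 13.6 kcal/mol.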